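Look at the reactant `[CH2:5]=[CH:7]/[CH:4]=[CH:8]\[CH2:6]C(F)(F)F` with me. Which groups sit on the reacting atoms? C6 is a saturated carbon that carries the trifluoromethyl group and H6. C6 is joined to C8, and C8-C4 is drawn as a double bond with its two chain ends on the same side. C4 leads on to C7, and C5 is a methylene end. The product is `C/C=C\C=C\C(F)(F)F`.

What has to happen? H6-C6 breaks and H6-C5 forms. C6-C8 rises to a double bond, and so does C4-C7. C8-C4 drops to a single bond, and C7-C5 does likewise. You can count the reacting atoms yourself: H6, C6, C8, C4, C7 and C5 make a loop of six.

How high would you guess the climb to be? The forecaster reasoned that the hydrogen would bridge the two ends of the five-carbon chain at the saddle point. It reasoned that the double bonds would have to twist partly out of conjugation, so a high intrinsic cost was expected. The forecaster thought that the trifluoromethyl group on C6 would push the barrier a bit above that of the unsubstituted parent.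

And the energy of the reaction? The forecaster argued that a diene substituted at both ends should be the more stable one. It expected the trifluoromethyl group on an unsaturated carbon to be roughly neutral, so the step should run moderately downhill.

Before any number, you need the convention: barriers are counted from the reactant at its lowest located minimum; unless something else is named they are given in electronic energy, in the gas phase, at ωB97M-V/def2-TZVP//B3LYP-D3(BJ)/def2-SVP. The calculation gives a barrier of 39.1 kcal/mol in electronic energy above the reactant at its lowest located minimum at ωB97M-V/def2-TZVP//B3LYP-D3(BJ)/def2-SVP in the gas phase. On the height of the climb, the blind forecast of 37.0 kcal/mol for the barrier in electronic energy above the reactant at its lowest located minimum at ωB97M-V/def2-TZVP//B3LYP-D3(BJ)/def2-SVP in the gas phase came out 2.1 kcal/mol too low. For the two sides, the calculation gives a reaction energy of -0.3 kcal/mol in electronic energy between the separate, relaxed molecules of the two sides at ωB97M-V/def2-TZVP//B3LYP-D3(BJ)/def2-SVP in the gas phase. On that quantity, the blind forecast of -4.0 kcal/mol for the reaction energy in electronic energy between the separate, relaxed molecules of the two sides at ωB97M-V/def2-TZVP//B3LYP-D3(BJ)/def2-SVP in the gas phase came out 3.7 kcal/mol too low.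

Now, what do other levels make of this geometry? In the calculation, the same saddle point gives a barrier in electronic energy above the reactant at its lowest located minimum in the gas phase of 35.4 kcal/mol at B3LYP-D3(BJ)/def2-SVP, 38.3 kcal/mol at M06-2X/6-31G(d), 37.0 kcal/mol at ωB97X-D/def2-SVP and 39.1 kcal/mol at ωB97M-V/def2-TZVP. Against the geometry's own level, going from B3LYP-D3(BJ)/def2-SVP to M06-2X/6-31G(d)//B3LYP-D3(BJ)/def2-SVP, in electronic energy in the gas phase, raises the barrier by 2.9 kcal/mol. Likewise, going from B3LYP-D3(BJ)/def2-SVP to ωB97X-D/def2-SVP//B3LYP-D3(BJ)/def2-SVP, in electronic energy in the gas phase, raises the barrier by 1.6 kcal/mol.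

What does a surrounding medium do? For acetonitrile, going from the gas phase to the SMD (solvation model based on density) continuum model of acetonitrile at B3LYP-D3(BJ)/def2-SVP, in electronic energy, moves the barrier by 0.2 kcal/mol, which counts as about the same. For toluene, going from the gas phase to the SMD (solvation model based on density) continuum model of toluene at B3LYP-D3(BJ)/def2-SVP, in electronic energy, moves the barrier by 0.1 kcal/mol, which counts as about the same.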